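The forecaster could see the two drawn structures, the named atoms and the bonds that change. It could see no energy, no distance and no bond order from any calculation. The starting molecule is `C/[CH:3]=[CH:2]\C/[CH:4]=[CH:6]\[NH2:1]`, a chain with an amino group at one end and two double bonds separated by one methylene group. The product is `[H]/[N:1]=[CH:6]/[CH:4]1C[CH:2]1[CH2:3]C`, an imine attached to a three-membered ring.

What must happen can be read from the drawings. H1 leaves N1 and ends on C3: N1-H1 breaks and C3-H1 forms. C4-C2 forms as well. C4 and C2 are already joined through the one methylene carbon, so this new bond closes a ring of three carbons. N1-C6 rises to a double bond, C6-C4 drops to a single bond, and C2-C3 drops to a single bond. The six atoms H1, N1, C6, C4, C2 and C3 make up the ring of reacting atoms.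

How high would the barrier be? The forecaster reasoned that hydrogen shifts around such a six-atom ring are thermally demanding from the outset. It expected two things to add to the cost. The forecaster argued that the hydrogen has to leave nitrogen, where the bond to be broken should be strong. It also reasoned that closing a three-membered ring would force C4 and C2 into a compressed approach. The forecaster thought that the lone pair on nitrogen would help somewhat by pushing electron density toward C4.

Where on the path would the saddle point lie? The forecaster assumed that what the new bonds bring would be offset by the cost of the small ring. It therefore expected reactant and product to lie close in energy, and it concluded that the transition state should sit near the middle of the path.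

What would the lengths be? The forecaster expected N1-H1 to be clearly stretched, with the hydrogen roughly midway in its transfer. It expected the forming C4-C2 contact to be long still.

Now the calculation, beginning with geometry. The saddle point shows 1.31 Å for C3-H1 and 2.05 Å for C4-C2 and 1.38 Å for N1-H1 at the transition state. For scale, the calculation gives an N1-H1 distance of 1.02 Å at the reactant end of the path, and a C4-C2 distance of 1.54 Å at the product end of the path. The saddle point carries a single imaginary frequency of 1293i cm-1. Within that mode, N1-H1 makes up 54% of the stretching of the three forming and breaking bonds in the imaginary mode, and C3-H1 makes up 46% of the stretching of the three forming and breaking bonds in the imaginary mode.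

How far have the bonds changed? A convention is needed here: by bond order is meant the Wiberg bond order in the IAO basis, by charge the IAO charge, at B3LYP-D3(BJ)/def2-SVP. The calculation gives a bond order of 0.40 for N1-H1 at the transition state and a bond order of 0.50 for C3-H1. On the two bonds to hydrogen, N1-H1 and C3-H1 are about equally far along at the transition state. For the ring-closing bond, C4-C2 has covered 45% of the way to its product bond order at the transition state. Over all three, on average the three forming and breaking bonds stand at 51% of their change in bond order. As for the course of the reaction, the path has a single stage.

What happens to the charges? The calculation gives C3 with a charge of -0.15 e at the reactant end of the path, and then C3 with a charge of -0.26 e at the transition state. The travelling atom is H1 with a charge of 0.20 e.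

Then the energies, with their convention: barriers are counted from the minimum at the reactant end of the path; unless something else is named they are given in electronic energy, in the gas phase, at M06-2X/def2-TZVP//B3LYP-D3(BJ)/def2-SVP. The calculation gives a barrier of 38.0 kcal/mol in electronic energy above the minimum at the reactant end of the path at M06-2X/def2-TZVP//B3LYP-D3(BJ)/def2-SVP in the gas phase. Across the methods, the same saddle point gives a barrier in electronic energy above the minimum at the reactant end of the path in the gas phase of 34.4 kcal/mol at B3LYP-D3(BJ)/def2-SVP, 38.7 kcal/mol at ωB97M-V/def2-TZVP and 38.0 kcal/mol at M06-2X/def2-TZVP. The two ends of the path are separated by a reaction energy of 3.1 kcal/mol in electronic energy between the minima at the two ends of the path at M06-2X/def2-TZVP//B3LYP-D3(BJ)/def2-SVP in the gas phase.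

The guesses can now be taken one at a time. On the height of the climb: the blind forecast of 39.0 kcal/mol for the barrier in electronic energy above the minimum at the reactant end of the path at M06-2X/def2-TZVP//B3LYP-D3(BJ)/def2-SVP in the gas phase came out 1.0 kcal/mol too high, which counts as a hit.

On the place of the saddle point along the path: the blind forecast that the transition state would be central holds: this is a central transition state.

On the ring-closing distance: the blind forecast of 2.15 Å for C4-C2 at the transition state came out 0.10 Å too long, which counts as a hit.

On the bond from nitrogen to the moving hydrogen: the forecast of 1.30 Å for N1-H1 came out 0.08 Å too short, which counts as a hit.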